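Question: for the step `C#Cc1c[nH][n:8][cH:4]1>>C#Cc1[cH+][nH][nH:8][c-:4]1`, what barrier do two kinds of calculation give on one set of geometries, where does this step stand among its class, and what is to be allowed for on a next step of the class?

N8-H4 has to be made and C4-H4 has to be broken, and H4 is the atom that these two bonds share. The bonds that change in this step: a hydrogen-nitrogen bond forms and a carbon-hydrogen bond breaks; the members of its class, steps that start from one molecule, drawn from two public data sets and recomputed here, share this pattern. The class takes in which changing bonds share an atom and leaves out all else in a structure; in size the members go up to 9 non-hydrogen atoms.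

The reactant `C#Cc1[cH:4][n:8][nH]c1` is a pyrazole: a ring of five atoms, with two neighbouring nitrogens and three carbons, and an ethynyl group on the middle carbon. It carries no formal charge. One ring nitrogen bears a hydrogen. The other, N8, bears none, and its ring neighbours are that nitrogen and C4. C4 bears H4 and is bonded, besides N8, to the carbon with the ethynyl group. H4 passes from C4 to the directly bonded N8. The product `C#Cc1[c-:4][nH:8][nH][cH+]1` has the new N8-H4 bond, and both ring nitrogens now bear hydrogen. C4 bears no hydrogen and carries a formal negative charge. The third ring carbon, bonded to the other nitrogen and bearing one hydrogen, carries a formal positive charge, and the two charged carbons flank the carbon with the ethynyl group.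

Gas phase, electronic energies, barriers from the minimum at the reactant end of the path; the geometries come from B3LYP-D3(BJ)/def2-SVP. This step's barrier reads 82.4 kcal/mol at M06-2X/def2-TZVP and 81.0 kcal/mol at ωB97M-V/def2-TZVP, a move by -1.4 kcal/mol. In its class, 223 steps computed alike, the same change comes to -1.2 kcal/mol in the median and to between -2.5 kcal/mol and 0.0 kcal/mol in eight of ten: this step lies inside that span. The allowance, 1.3 kcal/mol, is larger than the class's median move, -1.2 kcal/mol: on a next step of this class computed alike expect the barrier at ωB97M-V/def2-TZVP within 1.3 kcal/mol of the barrier at M06-2X/def2-TZVP with the median added, as in eight of ten or more of these steps; on a single step the median may bring the sum nearer or take it further off. This step's own barriers, 82.4 kcal/mol at M06-2X/def2-TZVP and 81.0 kcal/mol at ωB97M-V/def2-TZVP, differ by 1.4 kcal/mol; adding the median gives 81.2 kcal/mol and leaves 0.2 kcal/mol: within the allowance. This step belongs to the 223 steps counted.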